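I start with what is drawn. The trifluoromethyl member reacts like this: `C[C:6]1=[CH:7][C@H:5]2[C:2](=O)[O:10][C@@H:8]1[CH:11]=[C:3]2C(F)(F)F>>C[c:6]1[cH:7][cH:5][c:3](C(F)(F)F)[cH:11][cH:8]1.O=[C:2]=[O:10]`. The other member carries a 2-pyridyl group in the same place: `C[C:6]1=[CH:7][C@H:5]2[C:2](=O)[O:10][C@@H:8]1[CH:11]=[C:3]2c1ccccn1`. Now I read the atoms. C2 is the carbonyl carbon. It is bonded to C5 and to the ring oxygen O10. O10 is bonded to C8. C5-C2 and C8-O10 break, and C2 leaves with O10 as carbon dioxide. The carbons C3, C5, C7, C6, C8 and C11 remain as the ring of the product. That ring keeps the methyl group on C6 and the varied group on C3. C3 is a double-bond carbon, joined to C11 and to C5. So the change sits next to C5, an atom that loses a bond, and on neither breaking bond. That is the one difference. I fix it in mind.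

What should the swap do? The forecaster pictured carbon dioxide leaving a positively charged fragment spread over C8, C11 and C3. Part of that charge would land on C3. The forecaster thought the 2-pyridyl ring could spread that charge and extend the conjugation of the forming ring. It reasoned that the trifluoromethyl group would offer no such conjugation and would destabilize positive character at C3. The forecaster expected the 2-pyridyl member to have the lower barrier and guessed a definite size for the gap.

What follows is electronic energy at ωB97M-V/def2-TZVP on geometries from B3LYP-D3(BJ)/def2-SVP in the gas phase wherever nothing else is named, with each barrier counted from the reactant at its lowest located minimum. The blind forecast that the 2-pyridyl member would have the lower barrier holds: the barrier in electronic energy above the reactant at its lowest located minimum at ωB97M-V/def2-TZVP//B3LYP-D3(BJ)/def2-SVP in the gas phase for the trifluoromethyl member, 21.2 kcal/mol, is higher than that for the 2-pyridyl member, 19.3 kcal/mol. Now the gap itself: the blind forecast of 1.5 kcal/mol for the gap by which the 2-pyridyl member would lie below the other, both barriers taken in electronic energy above the reactant at its lowest located minimum at ωB97M-V/def2-TZVP//B3LYP-D3(BJ)/def2-SVP in the gas phase, came out 0.4 kcal/mol too small, which counts as a hit. I write the difference once from one member to the other. The barrier in electronic energy above the reactant at its lowest located minimum at ωB97M-V/def2-TZVP//B3LYP-D3(BJ)/def2-SVP in the gas phase of the 2-pyridyl member lies 1.9 kcal/mol below that of the trifluoromethyl member. I take that as settled and move on.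

Now the two transition states. I need a measure for the bonds. By bond order is meant the Wiberg bond order in the IAO basis, by charge the IAO charge, at B3LYP-D3(BJ)/def2-SVP. The group stands on C3, a neighbour of C5. The bond to ask about next is C5-C2. The share of its change in bond order that C5-C2 has made at the transition state of the 2-pyridyl member, 24%, is smaller than that at the transition state of the trifluoromethyl member, 30%. Then I set C8-O10 against it in each member. C8-O10 is further along than C5-C2 at the transition state of the trifluoromethyl member, and at the transition state of the 2-pyridyl member, C8-O10 is further along than C5-C2. What of C8-O10 from member to member, and the charges on the reacting atoms? The two members are about the same in the share of its change in bond order that C8-O10 has made, the charge on C5, the charge on C8, the charge on O10 and the charge on C2, all at the transition state. Where on the path do the two saddle points lie? The transition state is early in both members. And where does the step end? The reaction energy in electronic energy between the separate, relaxed molecules of the two sides at ωB97M-V/def2-TZVP//B3LYP-D3(BJ)/def2-SVP in the gas phase for the 2-pyridyl member, -41.0 kcal/mol, is higher than that for the trifluoromethyl member, -43.6 kcal/mol. One last look at the two barriers. The barrier in electronic energy above the reactant at its lowest located minimum at B3LYP-D3(BJ)/def2-SVP in the gas phase for the trifluoromethyl member, 16.1 kcal/mol, is higher than that for the 2-pyridyl member, 14.9 kcal/mol.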